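`C[C:2](=[O:4])[N:5](C1CC1)[SiH3:9]`

A: Start with what is drawn. N5 carries a silyl group, a cyclopropyl ring and the acyl carbon C2, while C2 also bears a methyl group and the carbonyl oxygen O4.

B: And where does the silyl group end up?

A: On O4, with the cyclopropyl ring still on N5: `C[C:2](=[O:4])[N:5](C1CC1)[SiH3:9]>>C/[C:2]([O:4][SiH3:9])=[N:5]\C1CC1`.

B: Name the step for me.

A: The step drawn here, read from left to right, is a 1,3-shift of a silyl group from nitrogen to oxygen.

B: Which bonds change?

A: Si9-O4 forms and Si9-N5 breaks, while N5-C2 rises to a double bond and C2-O4 drops to a single bond.

B: What would someone expect from these structures alone?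

A: The forecaster pictured a cyclic shift with silicon bridging N5 and O4. It reasoned that bending the silyl group out of the amide plane should cost energy. It reasoned that five-coordinate silicon should keep that cost below the cost for a carbon analogue.

B: And the balance between the two ends?

A: The forecaster expected the gain of Si9-O4 to outweigh the loss of Si9-N5 and of the amide's stabilisation. It expected the product to lie below the reactant.

B: Then let us turn to the calculation. What convention do we use?

A: The level is ωB97M-V/def2-TZVP//B3LYP-D3(BJ)/def2-SVP in the gas phase and the energies are given in electronic energy, unless something else is named; a barrier is counted from the reactant at its lowest located minimum.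

B: How high is the saddle point?

A: The calculation finds a barrier in electronic energy above the reactant at its lowest located minimum at ωB97M-V/def2-TZVP//B3LYP-D3(BJ)/def2-SVP in the gas phase that comes to 12.3 kcal/mol. The blind forecast of 25.0 kcal/mol for the barrier in electronic energy above the reactant at its lowest located minimum at ωB97M-V/def2-TZVP//B3LYP-D3(BJ)/def2-SVP in the gas phase came out 12.7 kcal/mol too high.

B: Where else can the count start?

A: At the minimum that the path itself reaches on the reactant side. Counted from there, the step shows a barrier in electronic energy above the minimum at the reactant end of the path at ωB97M-V/def2-TZVP//B3LYP-D3(BJ)/def2-SVP in the gas phase that comes to 9.3 kcal/mol.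

B: Now keep the geometries and change the functional and basis. What comes out?

A: With the saddle point and the minima on both sides kept as optimised at B3LYP-D3(BJ)/def2-SVP, the barrier in electronic energy above the reactant at its lowest located minimum in the gas phase comes to 14.2 kcal/mol at B3LYP-D3(BJ)/def2-SVP, 12.6 kcal/mol at PBE0-D3(BJ)/def2-SVP, 11.3 kcal/mol at PBE0-D3(BJ)/def2-TZVP, 13.2 kcal/mol at ωB97X-D/def2-TZVP and 12.3 kcal/mol at ωB97M-V/def2-TZVP.

B: Set two of those against the level of the geometries.

A: First, in electronic energy in the gas phase, the change from B3LYP-D3(BJ)/def2-SVP to PBE0-D3(BJ)/def2-SVP//B3LYP-D3(BJ)/def2-SVP lowers the barrier, counted from the reactant at its lowest located minimum, by 1.6 kcal/mol. Next, in electronic energy in the gas phase, the change from B3LYP-D3(BJ)/def2-SVP to PBE0-D3(BJ)/def2-TZVP//B3LYP-D3(BJ)/def2-SVP lowers the barrier, counted from the reactant at its lowest located minimum, by 2.9 kcal/mol.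

B: What do the continuum models do to the barrier?

A: To begin with, going from the gas phase to a conductor-like polarizable continuum model of acetonitrile at B3LYP-D3(BJ)/def2-SVP, in electronic energy, moves the barrier, counted from the reactant at its lowest located minimum, by 0.2 kcal/mol, which counts as about the same. Then, going from the gas phase to the SMD (solvation model based on density) continuum model of acetonitrile at B3LYP-D3(BJ)/def2-SVP, in electronic energy, moves the barrier, counted from the reactant at its lowest located minimum, by 0.5 kcal/mol, which counts as about the same. For the other solvent, going from the gas phase to a conductor-like polarizable continuum model of toluene at B3LYP-D3(BJ)/def2-SVP, in electronic energy, moves the barrier, counted from the reactant at its lowest located minimum, by 0.1 kcal/mol, which counts as about the same. Finally, going from the gas phase to the SMD (solvation model based on density) continuum model of toluene at B3LYP-D3(BJ)/def2-SVP, in electronic energy, moves the barrier, counted from the reactant at its lowest located minimum, by 0.2 kcal/mol, which counts as about the same.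

B: Where does the step lead?

A: The path ends with a -0.1 kcal/mol reaction energy in electronic energy between the minima at the two ends of the path at ωB97M-V/def2-TZVP//B3LYP-D3(BJ)/def2-SVP in the gas phase. The geometry's level has a 0.8 kcal/mol reaction energy in electronic energy between the minima at the two ends of the path at B3LYP-D3(BJ)/def2-SVP in the gas phase.

B: And the separate molecules?

A: They show a 3.0 kcal/mol reaction energy in electronic energy between the separate, relaxed molecules of the two sides at ωB97M-V/def2-TZVP//B3LYP-D3(BJ)/def2-SVP in the gas phase. The blind forecast of -3.0 kcal/mol for the reaction energy in electronic energy between the separate, relaxed molecules of the two sides at ωB97M-V/def2-TZVP//B3LYP-D3(BJ)/def2-SVP in the gas phase came out 6.0 kcal/mol too low.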